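The bonds that have to be broken and made are read off the labelled reaction `COC(=O)[C@H]1[C@H](C(F)(F)F)[C@@H:9]2[CH:2]=[CH:5][C@H:8]1[N:7]=[N:3]2>>COC(=O)[C@H]1[C@H](C(F)(F)F)[CH:9]=[CH:2][CH:5]=[CH:8]1.[N:7]#[N:3]`. Two bonds break, C8-N7 and N3-C9, and no bond forms between atoms that are unconnected in the reactant. The reactant `COC(=O)[C@H]1[C@H](C(F)(F)F)[C@@H:9]2[CH:2]=[CH:5][C@H:8]1[N:7]=[N:3]2` is a bicycle with C8 and C9 as its bridgeheads. Three bridges of two atoms each join these carbons: N7 and N3 with a double bond between them, C2 and C5 with a double bond between them, and a saturated pair of carbon atoms. The products are `COC(=O)[C@@H]1C=CC=C[C@H]1C(F)(F)F`, a ring of six carbon atoms with two double bonds, and `N#N`, dinitrogen. As drawn, from left to right, this step is a retro-Diels-Alder loss of dinitrogen from the bicyclic adduct of an azine and an alkene.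

Each nitrogen atom is bonded to one bridgehead, N7 to C8 and N3 to C9. C8-N7 breaks and N3-C9 breaks, so the two nitrogen atoms leave the bicycle as one free molecule, and N7-N3 rises to a triple bond. On the carbon side, the chain C9, C2, C5, C8 is rewritten. C8-C5 rises to a double bond, C9-C2 rises to a double bond, and C2-C5 drops to a single bond. The double bond of the reactant in the middle of this chain is thereby replaced by two double bonds at its ends.

C8 and C9 each carry one hydrogen atom in the reactant and keep it in the diene. C2 and C5 also carry one hydrogen atom each, and neither bears any other group. The substituents stand one bond away from the bridgeheads, on the saturated bridge. The carbon bonded to C8 bears a methyl ester group, attached through its carbonyl carbon. The carbon bonded to C9 bears a trifluoromethyl group. Each of these two ring carbons also carries one hydrogen atom, and they are bonded to each other. Neither takes part in a bond that breaks. Both stay saturated in the diene, where they stand as neighbouring ring atoms between C8 and C9. The two breaking bonds therefore differ in their surroundings as drawn: the ester group is on the neighbour of C8, the trifluoromethyl group on the neighbour of C9.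

At B3LYP-D3(BJ)/def2-SVP in the gas phase: electronic energies, counted from the minimum at the reactant end of the path; a bond's progress is the share made of its change in Wiberg bond order between the path's two ends. The barrier comes to 6.2 kcal/mol, the reaction energy to -38.3 kcal/mol. The saddle point in numbers: C8-N7 1.81 Å (bond order 0.60) and N3-C9 1.82 Å (bond order 0.59). There the two breaking bonds have come 35% of their way on the mean; in its class, 376 steps computed alike, the median is 39% and eight of ten lie between 36% and 42%: this step lies at the lower edge of that span, within a point of its end. Up to a reaction energy of -35.3 kcal/mol, their median, these steps make up the more downhill half, with saddle points at a median of 38%; the other half at 39%: within a point of each other: in this class the two halves do not part; this step is of the more downhill half. Three classes, computed alike and ordered by their median reaction energies, each with that median and, behind it, the median of how far the bonds have come at its saddle points: this step's own class, 376 steps: -35.3 kcal/mol, 39%; 101 steps of the kind a ring closure of an N-acyl nitrile imine to a 1,3,4-oxadiazole: -31.7 kcal/mol, 16%; 106 steps of the kind a cheletropic loss of sulfur dioxide from a 2,7-dihydrothiepine 1,1-dioxide to a hexa-1,3,5-triene whose middle double bond is cis along the chain: +12.3 kcal/mol, 64%. Eight of ten or more of the steps of this step's class keep within 3 points of its median; allow for as much on a next step of the class. At the more reliable ωB97M-V/def2-TZVP the median reaction energy for the ring closure of an N-acyl nitrile imine to a 1,3,4-oxadiazole would be about -41 kcal/mol in place of -31.7 kcal/mol. At ωB97M-V/def2-TZVP the median reaction energy for the cheletropic loss of sulfur dioxide from a 2,7-dihydrothiepine 1,1-dioxide to a hexa-1,3,5-triene whose middle double bond is cis along the chain would be about +22 kcal/mol in place of +12.3 kcal/mol.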